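How far along its path does the saddle point of the step `COc1ccccc1[C:1]#[C:3][CH2:8][O:5][CH:7]=[CH2:4]>>COc1ccccc1[C:1]([CH2:4][CH:7]=[O:5])=[C:3]=[CH2:8]` lie, and where does that place this step among its like? The bond C4-C1 has to be made and the bond O5-C8 has to be broken. The step drawn here, read from left to right, is a propargyl Claisen-type [3,3]-sigmatropic rearrangement to an allene.

The reactant `[CH2:4]=[CH:7][O:5][CH2:8][C:3]#[C:1]c1ccccc1OC` is an aryl alkyne that carries a vinyl ether oxygen on its propargylic carbon. Read along the chain, the reacting atoms run C1, C3, C8, O5, C7, C4. C1 and C3 are the two alkyne carbons. C8 is a methylene group that joins C3 to the oxygen O5. On its other side O5 is joined to the vinyl group, in which C7 bears one hydrogen and C4 is the terminal methylene with two hydrogens. In the reactant, C4 has C7 as its sole neighbour among the heavy atoms. The two ends of this chain, C4 and C1, are the atoms that become joined.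

The product `[CH2:8]=[C:3]=[C:1]([CH2:4][CH:7]=[O:5])c1ccccc1OC` is an allene that also holds an aldehyde. Four further bonds change their order as drawn. C7-O5 rises to a double bond, which makes C7 the aldehyde carbon, still with its one hydrogen. C4-C7 drops to a single bond, and C4 is now a methylene group between C1 and C7. C8-C3 rises to a double bond, and C3-C1 drops to a double bond. C3 is thus the central allene carbon, and C8 is the terminal methylene of the allene.

The one substituent on the reacting atoms beyond hydrogen and the chain itself stands on C1: a phenyl ring with a methoxy group on the ring carbon next to the one bonded to C1. This aryl group stays on C1 throughout, and in the product C1 has three neighbours: the aryl carbon, C3 and C4. C3 carries hydrogen on neither side of the step. At the saddle point the reacting atoms form a ring of six atoms.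

At B3LYP-D3(BJ)/def2-SVP in the gas phase: electronic energies, counted from the minimum at the reactant end of the path; a bond's progress is the share made of its change in Wiberg bond order between the path's two ends. The barrier comes to 27.6 kcal/mol, the reaction energy to -22.5 kcal/mol. At the saddle point C4-C1 measures 2.27 Å (bond order 0.29) and O5-C8 measures 1.89 Å (bond order 0.45). 41%: so far, on the mean, the two forming and breaking bonds have come at the saddle point; over 120 steps of the class, computed alike, the median is 38%, and the middle eight tenths run from 32% to 41%: this step lies at the upper edge of that span. Of these steps the half with a reaction energy of -24.9 kcal/mol or under has its saddle points at a median of 37%, the other half at 40%: in this class the bonds have come less far at the saddle points of the more downhill steps; this step is of the less downhill half. Three classes, computed alike and ordered by their median reaction energies, each with that median and, behind it, the median of how far the bonds have come at its saddle points: 3,848 steps of the kind a Diels-Alder reaction: -34.9 kcal/mol, 35%; this step's own class, 120 steps: -24.9 kcal/mol, 38%; 74 steps of the kind a loss of dinitrogen from a 2,5-disubstituted tetrazole to a nitrile imine: +20.4 kcal/mol, 68%.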